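The forecaster thought of the nitro group on seeing this reaction: `C1CC1[N+:1](=[CH2:2])[O-:7].O=[N+]([O-])[C:3]1=[CH:5]CCC1>>O=[N+]([O-])[C@@:3]12CCC[C@@H:5]1[O:7][N:1](C1CC1)[CH2:2]2`. As drawn, from left to right, this step is a 1,3-dipolar cycloaddition of a nitrone to an alkene. The group on the reacting carbon of the ring sits under the dipole's middle atom, and the ring that holds the reacting double bond points away from that atom. Partner A is `[CH2:2]=[N+:1]([O-:7])C1CC1`, which bears N1, C2 and O7, and partner B is `O=[N+]([O-])[C:3]1=[CH:5]CCC1`, which bears C3 and C5.

What must change in the drawing? Two bonds form, C2-C3 and O7-C5. The drawn double bonds C2-N1 and C3-C5 drop to single bonds. In the product N1, C2, C3, C5 and O7 stand in one ring, which shares C3 and C5 with the carbon ring of partner B. The nitro group stays on C3, and the cyclopropyl group stays on N1.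

Which end of each partner should seek which? The forecaster reasoned that the nitro group would polarize the double bond. C5 should be the electrophilic end, and C3 should be the place where the nitro group could park negative charge. O7 should be the more nucleophilic end of the dipole.

How should the two forming bonds compare at the transition state? The forecaster expected O7-C5 to be the shorter of the two. C2-C3 should be the long one, since C3 would become a quaternary centre and C2 would approach a substituted ring carbon.

How high should the barrier be? The forecaster expected a good electronic match between the partners. It reasoned that the trisubstituted double bond and the new quaternary centre would work against that match. The entropic cost of uniting two molecules should hold the free-energy barrier up as well.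

What look should the transition state have? The forecaster pictured a central transition state.

With that much on the table, the height of the step comes to the calculation. Energies are given in free energy (low modes after Grimme, 1 M) at ωB97M-V/def2-TZVP//B3LYP-D3(BJ)/def2-SVP in the gas phase and a barrier is counted from the complex of the two partners, unless something else is named. For the climb from the complex, the calculation arrives at a 14.8 kcal/mol barrier above the complex of the two partners, in free energy (low modes after Grimme, 1 M) at ωB97M-V/def2-TZVP//B3LYP-D3(BJ)/def2-SVP in the gas phase. The blind forecast of 22.0 kcal/mol for the barrier in free energy (low modes after Grimme, 1 M) above the complex of the two partners at ωB97M-V/def2-TZVP//B3LYP-D3(BJ)/def2-SVP in the gas phase came out 7.2 kcal/mol too high. The whole step comes to a reaction energy of -21.3 kcal/mol between the minima at the two ends of the path, in free energy (low modes after Grimme, 1 M) at ωB97M-V/def2-TZVP//B3LYP-D3(BJ)/def2-SVP in the gas phase.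

What do the partners pay to reach the transition state? The electronic distortion energy of partner B at B3LYP-D3(BJ)/def2-SVP in the gas phase, 11.2 kcal/mol, is smaller than that of partner A, 13.0 kcal/mol. Opposite these costs stands an electronic interaction energy of -24.9 kcal/mol between the two distorted partners at the transition state at B3LYP-D3(BJ)/def2-SVP in the gas phase.

What does the carbon-carbon contact look like there? The optimised structure has C2-C3 measuring 2.20 Å at the transition state. The forecast of 2.45 Å for C2-C3 came out 0.25 Å too long. The finished ring has C2-C3 measuring 1.56 Å at the product end of the path.

The carbon-oxygen contact is the next question. In the optimised structure one finds O7-C5 measuring 1.96 Å at the transition state. The forecast of 2.05 Å for O7-C5 came out 0.09 Å too long, which counts as a hit. The finished ring has O7-C5 measuring 1.45 Å at the product end of the path.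

Does any charge pass between the partners on the way up? Charges are IAO charges and bond orders are Wiberg bond orders in the IAO basis, at B3LYP-D3(BJ)/def2-SVP. Partner A has given up 0.09 e of charge at the transition state, and partner B has taken up 0.09 e of charge at the transition state. The end carbon of partner A shows a charge of -0.26 e on C2 at the reactant end of the path, then a charge of -0.17 e on C2 at the transition state. Its oxygen shows a charge of -0.52 e on O7 at the reactant end of the path, then a charge of -0.41 e on O7 at the transition state. In partner B, the ring carbon with the nitro group shows a charge of 0.02 e on C3 at the reactant end of the path, then a charge of -0.02 e on C3 at the transition state. Its neighbour across the double bond shows a charge of -0.07 e on C5 at the reactant end of the path, then a charge of -0.02 e on C5 at the transition state.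

What stands of the old bonds and of the new ones at the transition state? The new bonds show a bond order of 0.35 for C2-C3 and a bond order of 0.43 for O7-C5. The bonds of the two partners show a bond order of 1.40 for C2-N1, a bond order of 1.34 for C3-C5 and a bond order of 1.18 for N1-O7.

How far has the step come at this point, and in how many stages does it run? Along the path the bonds change in one stage. C2-C3 has covered 36% of the way to its product bond order at the transition state, and O7-C5 has covered 45% of the way to its product bond order. On average the two forming bonds stand at 41% of their change in bond order. The blind forecast that the transition state would be central holds: this is a central transition state.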